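What sits on and next to the reacting atoms? The step as drawn is `c1cc([C:8]2=[CH:11][CH2:6][CH:7]=[CH:3][CH2:9]2)ccn1>>c1cc(-[c:8]2[cH:9][cH:3][cH:7][cH:6][cH:11]2)ccn1.[H][H]`. The reactant `[CH:7]1=[CH:3][CH2:9][C:8](c2ccncc2)=[CH:11][CH2:6]1` is a six-membered carbon ring that bears on C8 a second six-membered ring, one with a ring nitrogen, joined through the carbon opposite that nitrogen. C8 carries no hydrogen. Its ring neighbours are C11, which bears one hydrogen, and C9, a methylene carbon. The nitrogen ring therefore stands directly next to one of the reacting methylene groups. C6, the other methylene carbon, lies between C11 and C7 and carries nothing but its two hydrogens.

Where do the two departing hydrogens stand relative to each other? H9 is one of the hydrogens on C9, and H6 is one of those on C6. Going round the ring from C9, one passes C8 and C11 to reach C6 on one side, or C3 and C7 on the other. Two ring atoms lie between the methylene carbons on either path, and they stand opposite each other.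

Which bonds to hydrogen change? H9-C9 breaks, C6-H6 breaks, and H9-H6 forms. Each methylene carbon is left with one hydrogen, and the two departing atoms leave as the hydrogen molecule `[H][H]`.

What becomes of the carbon ring? It has two double bonds as drawn, C11-C8 and C3-C7, separated by the two methylene carbons. In the product `[cH:7]1[cH:3][cH:9][c:8](-c2ccncc2)[cH:11][cH:6]1` the same six carbons form a phenyl ring, with the nitrogen ring still on C8. C9-C3, C9-C8, C7-C6 and C6-C11, single as drawn in the reactant, gain double-bond character. C11-C8 and C3-C7 become bonds of the phenyl ring.

How high is the barrier to this loss of two hydrogens from one ring?

Each number in a solvent rests on single points at the gas-phase geometries, in electronic energy at B3LYP-D3(BJ)/def2-SVP, and is set against the gas phase; the barrier is counted from the minimum at the reactant end of the path; up to 0.5 kcal/mol counts as about the same. For this step the calculation finds a barrier of 46.2 kcal/mol in the gas phase.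

With the conductor-like model, acetonitrile lowers the barrier by 0.2 kcal/mol; toluene lowers it by 0.1 kcal/mol: both count as about the same as in the gas phase. With SMD, acetonitrile raises the barrier by 0.1 kcal/mol; toluene raises it by 0.2 kcal/mol: both count as about the same as in the gas phase. For each solvent the two continuum models, the conductor-like one and SMD, give barriers within 0.5 kcal/mol of each other.

By charge is meant the IAO charge. The named atoms are, as drawn, the ring carbons C3, C6, C7, C8, C9 and C11 and the hydrogens H6 and H9, and the bonds that change at them are H9-H6, which forms, H9-C9 and C6-H6, which break, and the ring bonds C9-C3, C9-C8, C7-C6, C6-C11, C3-C7 and C11-C8. The named atoms bear 0.35 e less charge, whatever its sign, at the transition state than at the reactant end of the path. In every 100 steps computed alike whose named atoms bear over 0.10 e less charge, signs aside, at the transition state, acetonitrile in the conductor-like model lowers the barrier in 31, raises it in 34 and leaves it about the same in 35: this step belongs to the 35 with about the same barrier; in SMD acetonitrile leaves this step's barrier about the same.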